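How far along its path does the saddle point of this step lie, and does the step go with the others of its class?

Start with what the drawing hands you, the reactant `C[Si](C)(C)C[C:9]1=[CH:1][N:7](C)[C:4](=[O:5])[C:8]1=O`. Its ring has five atoms: C9, C1, N7, C4 and C8, in that order around. Now the groups. N7 carries a methyl group, and its two ring neighbours are C1, which bears one hydrogen, and C4. C4 is a carbonyl carbon, double-bonded to O5, and it bears no other substituent: its remaining two bonds run to N7 and to C8. C8 is a second carbonyl carbon, with an oxygen of its own, and it sits between C4 and C9. C9 holds a methylene group that bears a trimethylsilyl group, and C9 is joined to C1 by a double bond.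

The whole step as drawn is `C[Si](C)(C)C[C:9]1=[CH:1][N:7](C)[C:4](=[O:5])[C:8]1=O>>C[Si](C)(C)C[C:9](/[CH:1]=[N:7]/C)=[C:8]=O.[C-:4]#[O+:5]`.

As drawn, from left to right, this step is a loss of carbon monoxide from a pyrrole-2,3-dione to an imidoylketene.

Now follow the atoms. Two bonds break, N7-C4 and C4-C8, and both of them end on C4. C4 departs with O5 as `[C-]#[O+]`, and no new bond joins atoms that were apart in the reactant. What stays behind is an open chain, `C/N=C/C(=C=O)C[Si](C)(C)C`, and the ring of five is gone.

Read along that chain from N7. N7-C1 rises to a double bond, N7 keeps its methyl group, and C1 keeps its hydrogen. C9-C1 drops to a single bond. C8-C9 rises to a double bond, and C8 keeps its oxygen: C8 is now the middle carbon of the ketene, double-bonded to C9 and to that oxygen. C9 keeps the methylene with its trimethylsilyl group. In the departing fragment, C4-O5 goes from the double bond of a ring carbonyl to the triple bond drawn for carbon monoxide. Every ring atom changes its bonding as drawn, while the methyl group, the hydrogen on C1 and the methylene with its silyl group come through unchanged.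

How far a bond has come means the share that it has made of its change in Wiberg bond order between the path's two ends; energies are electronic, at B3LYP-D3(BJ)/def2-SVP, in the gas phase, counted from the minimum at the reactant end of the path.

This step's barrier is 47.4 kcal/mol and its reaction energy +37.9 kcal/mol.

The saddle point has N7-C4 at 2.14 Å (bond order 0.28) and C4-C8 at 2.21 Å (bond order 0.27).

At the saddle point the two breaking bonds have come 73% of their way on the mean; its class, 227 steps computed alike, has a median of 74%, with eight of ten from 71% to 77%: this step lies inside that span.

Of these steps the half with a reaction energy of +38.0 kcal/mol or under has its saddle points at a median of 73%, the other half at 76%: in this class the bonds have come less far at the saddle points of the less uphill steps; this step is of the less uphill half.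

Its class beside two others computed alike, in the order of their median reaction energies; each gives that median and the median of how far the bonds have come at the saddle points: a ring closure of an N-imidoyl nitrile imine to a 4H-1,2,4-triazole, 39 steps: -50.8 kcal/mol, 11%; an uncatalysed four-centre hydrosilylation of carbon dioxide, 44 steps: -12.1 kcal/mol, 49%; this step's class, 227 steps: +38.0 kcal/mol, 74%.

A next step of this step's class has 3 points to allow for around the class's median: eight of ten or more of its steps keep within that; less far the less uphill that next step is. With the geometries unchanged, a better level, ωB97M-V/def2-TZVP, gives this step a reaction energy of +29.7 kcal/mol. At ωB97M-V/def2-TZVP the median reaction energy for this step's class would be about +29 kcal/mol in place of +38.0 kcal/mol. At ωB97M-V/def2-TZVP the median reaction energy for the ring closure of an N-imidoyl nitrile imine to a 4H-1,2,4-triazole would be about -59 kcal/mol in place of -50.8 kcal/mol.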